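Both reactants are five-membered rings holding one sulfur atom with its two oxygens: `O=[S:8]1(=O)[CH2:6][CH:2]=[C:5](C(F)(F)F)[CH2:4]1` and `O=[S:8]1(=O)[CH2:6][CH:2]=[CH:5][CH2:4]1`. Each gives sulfur dioxide and a diene. S8 is bonded to the methylene carbons C4 and C6, and the ring double bond joins C2 to C5. C6-S8 and C4-S8 break, and C2-C5 drops to a single bond. C6-C2 rises to a double bond, and so does C5-C4.

What differs is the group on C5: a trifluoromethyl group in one member, a hydrogen in the other. C5 holds no bond to sulfur. It stands next to C4, one of the two carbons that lose sulfur.

What should such a group do to the barrier? The forecaster reasoned that the group would make the forming diene a slightly weaker donor toward the leaving sulfur dioxide. That alone should push the barrier up a little. The forecaster pictured the group pressed against the hydrogens on C4 in a puckered ring, and expected that contact to ease as the ring flattens. The forecaster argued that induction should weaken C4-S8 slightly, since C4 would take on negative character that the group could accept. The forecaster judged that these two aids would outweigh the electronic penalty. The forecaster expected the trifluoromethyl member to have the lower barrier, and the forecaster guessed a size for the gap.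

What follows is electronic energy at ωB97M-V/def2-TZVP on geometries from B3LYP-D3(BJ)/def2-SVP in the gas phase wherever nothing else is named, with each barrier counted from the reactant at its lowest located minimum. The blind forecast that the trifluoromethyl member would have the lower barrier does not hold: the barrier in electronic energy above the reactant at its lowest located minimum at ωB97M-V/def2-TZVP//B3LYP-D3(BJ)/def2-SVP in the gas phase for the trifluoromethyl member, 34.6 kcal/mol, is higher than that for the hydrogen member, 33.4 kcal/mol. On the size of the gap, the blind forecast of 1.2 kcal/mol for the gap by which the trifluoromethyl member would lie below the other, both barriers taken in electronic energy above the reactant at its lowest located minimum at ωB97M-V/def2-TZVP//B3LYP-D3(BJ)/def2-SVP in the gas phase, came out 2.4 kcal/mol too large.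

How far apart do the two barriers lie? The barrier in electronic energy above the reactant at its lowest located minimum at ωB97M-V/def2-TZVP//B3LYP-D3(BJ)/def2-SVP in the gas phase of the trifluoromethyl member lies 1.2 kcal/mol above that of the hydrogen member.

What do the two transition states look like? The bonds to ask about are the two that break: C4-S8 at the carbon beside C5, and then C6-S8 at the other end of the forming diene. The bond orders are of Wiberg's kind, in the IAO basis, at B3LYP-D3(BJ)/def2-SVP. Measured so, the two members are about the same in the mean share of their change in bond order that the two breaking bonds have made, the share of its change in bond order that C6-S8 has made and the share of its change in bond order that C4-S8 has made, all at the transition state. Inside the ring with hydrogen on C5, at the transition state of the hydrogen member, C4-S8 and C6-S8 are about equally far along.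

How evenly do the two bonds change in each member? The synchronicity at the transition state of the hydrogen member, 1.00, is larger than that at the transition state of the trifluoromethyl member, 0.94.

And where does the saddle point stand between the reactant and the products? The transition state is central in both members.

Where does the step end? On one side stands the ring, on the other sulfur dioxide with the diene. The reaction energy in electronic energy between the separate, relaxed molecules of the two sides at ωB97M-V/def2-TZVP//B3LYP-D3(BJ)/def2-SVP in the gas phase for the hydrogen member, 16.6 kcal/mol, and that for the trifluoromethyl member, 17.0 kcal/mol, are about the same.

Last, the two barriers once more, at the level of the geometries. The barrier in electronic energy above the reactant at its lowest located minimum at B3LYP-D3(BJ)/def2-SVP in the gas phase for the trifluoromethyl member, 20.6 kcal/mol, is higher than that for the hydrogen member, 19.3 kcal/mol.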